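The forecaster could see the structures, the bonds that change, the level and the medium. It could see no number of the calculation. I begin with the drawing.

`n1(-c2ccc(OC)cc2)c(n(Cc2nnn(Cc3[c:5](nc4c(C)cccc4c3)[Cl:1])c2)cn1)=O.C[S-:4]>>n1c(Cn2c(n(-c3ccc(cc3)OC)nc2)=O)cn(Cc2cc3c(c(ccc3)C)n[c:5]2[S:4]C)n1.[Cl-:1]`

As drawn, the step is an attack by an anion on an aromatic carbon that bears a halogen.

I read the structures. C5 bears Cl1 and sits beside the ring nitrogen. S4 carries the negative charge of the methanethiolate. C5-S4 forms. C5-Cl1 breaks. Chloride stands on the right as the second product. That is all the drawing gives me.

Now the forecaster's reasoning, step by step. The forecaster reasoned that the ring nitrogen would take up negative charge as the thiolate adds. It pictured a single transition state with the incoming and outgoing bonds both partly formed.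

Next, its barrier. The forecaster argued that in the gas phase the thiolate charge would rest against the dipoles of the large substrate. It reasoned that part of that stabilisation would be given up when sulfur moves to C5. The forecaster thought the alkyl group on the neighbouring ring carbon would raise the barrier slightly. It also thought a thiolate in the gas phase would be a strong nucleophile, and that this would hold the barrier down.

Then its lengths. The forecaster reasoned that chloride would be a better-stabilised anion than methanethiolate in the gas phase. It expected C5-Cl1 to be stretched at the transition state. It expected C5-S4 to remain noticeably longer than in the product.

Now I turn to the calculation. I fix the terms for the energies: numbers mean gas-phase electronic energy, measured from the two partners' complex.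

The origin of the geometries and energies is OrbMol v2 (a neural network potential).

The height comes next. The computation gives a 7.7 kcal/mol barrier. The blind forecast of 17.0 kcal/mol for the barrier turned out 9.3 kcal/mol too high. A single arrangement and conformer of the partners was followed, and a lower one may exist.

For the whole step I note a reaction energy that comes to -23.5 kcal/mol between the path's two minima, where the products stay together as one complex.

On to the geometry. I fix one more term: the charges and the Wiberg bond orders are those of GFN2-xTB.

I take the new bond. My yardstick is C5-S4 measuring 1.77 Å in the path's last minimum. Against that stands C5-S4 measuring 2.35 Å at the saddle. The guess of 2.20 Å for C5-S4 lay 0.15 Å too short.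

I add its partner number, which is C5-S4 with a bond order of 0.39.

Now the bond that breaks. I take its bond order, and I find C5-Cl1 with a bond order of 0.87. My reference is C5-Cl1 measuring 1.75 Å at the reactant end. Set beside it is C5-Cl1 measuring 1.82 Å in the transition state. The guess of 2.10 Å for C5-Cl1 lay 0.28 Å too long. The potential mimics ωB97M-V in def2-TZVPD. A fit to DFT on similar steps lowered the energy of the saddle point by three tenths of a kcal/mol.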